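Bromo member: `O=[C:6]=[CH:1]Br.COC[CH:9]=[O:7]>>COC[C@H:9]1[C@H:1](Br)[C:6](=O)[O:7]1`

Fluoro member: `O=[C:6]=[CH:1]F.COC[CH:9]=[O:7]>>COC[C@@H:9]1[C@@H:1](F)[C:6](=O)[O:7]1`

The two reactions drawn here belong to one class: read from left to right, each is a [2+2] cycloaddition of a ketene with a carbonyl compound to a beta-lactone.

What stays the same in both reactions is the aldehyde, methoxyacetaldehyde, with its carbonyl carbon C9 double-bonded to O7, and the ketene skeleton, where C6 carries the ketene oxygen and C1 carries one hydrogen. In both, two new bonds form: C1-C9 and C6-O7. C1-C6 drops to a single bond, and C9-O7 drops to a single bond. One group changes: the bromo member has bromine on C1, and the fluoro member has fluorine on C1. That halogen sits directly on a reacting atom, one that forms a new bond. The methoxy group stands further off, on the side chain attached to C9. Each product is a beta-lactone, with a four-membered ring. Its ring runs C1, C6, O7, C9; C6 keeps its carbonyl oxygen, C1 holds the halogen and a hydrogen, and C9 holds the methoxymethyl side chain.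

Either member's barrier starts from the separated molecules; at 1.0 kcal/mol or less a gap counts as too close to call; each structure is the one optimised at B3LYP-D3(BJ)/def2-SVP, whatever the level of its energy; the kind of energy and the medium stay the same throughout: electronic energy, in the gas phase.

The bromo member comes to a barrier of 18.7 kcal/mol at B3LYP/def2-SVP, the fluoro member to one of 11.7 kcal/mol: the two lie 7.0 kcal/mol apart, and the fluoro member has the lower barrier.

At B3LYP-D3(BJ)/def2-SVP one finds a barrier of 13.4 kcal/mol for the bromo member and of 7.4 kcal/mol for the fluoro member, a gap of 6.0 kcal/mol with the fluoro member as the lower.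

The bromo member's barrier moves by -5.3 kcal/mol from B3LYP/def2-SVP to B3LYP-D3(BJ)/def2-SVP, the fluoro member's by -4.3 kcal/mol; the gap, the fluoro member's barrier less the bromo member's, goes from -7.0 kcal/mol to -6.0 kcal/mol: a move of 1.0 kcal/mol.

Taking the counted pairs of the class together, 461 pairs of 357 reactions, by size, the median move is 5.6 kcal/mol for a barrier and 0.7 kcal/mol for a gap, and eight gaps of ten move by 1.4 kcal/mol or less; of the 356 pairs whose gap is called at B3LYP/def2-SVP, the order is kept at B3LYP-D3(BJ)/def2-SVP by 318, turned round by 1 and too close to call for 37; this pair is among those counted.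

Turning to a further pair of the class, the gap at B3LYP/def2-SVP stands for the gap at B3LYP-D3(BJ)/def2-SVP, give or take 1.4 kcal/mol in eight cases of ten; the barriers themselves move at least twice as far: 5.6 kcal/mol in the median against 0.7 kcal/mol; what is counted is how the change of level carries through a pair, not the error of either level.

Here the gap moves by 1.0 kcal/mol and so lies within the 1.4 kcal/mol that eight of ten keep; the order of the two holds, with the fluoro member the lower at B3LYP/def2-SVP as at B3LYP-D3(BJ)/def2-SVP.

How often such an estimate holds was counted on some computed cases of the class; for further cases it may hold less often.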